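I begin with the drawing: `O[C@H]1[C@H](Sc2ccccc2C(OC)=O)O[C@@H]([C@H](O)[C@@H]1OC[C:6]#[CH:3])CO.c1c(F)ccc(c1)C[N:1]=[N+:2]=[N-:9]>>[n:9]1[n:2][n:1](Cc2ccc(cc2)F)[cH:3][c:6]1CO[C@H]1[C@H]([C@H](O[C@H]([C@@H]1O)Sc1ccccc1C(=O)OC)CO)O`.

The forecaster thought that the new bonds would form in one transition state. In kind, the step is a cycloaddition of an azide to a terminal alkyne that gives the 1,4-triazole.

I read the labels next. The alkyne is tied to the sugar ring through an ether oxygen and a methylene group. C3 is its terminal carbon and C6 its inner carbon. The azide chain runs N1, N2, N9, and N1 bears the fluorobenzyl group. In the product, C3-N1 and C6-N9 are new bonds of the triazole ring. I keep those labels in mind and move on.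

Now the height of the barrier. The forecaster was shown the drawings, the bonds that change, the method and what was asked, and no number. It reasoned that the barrier would be mostly a cost of distortion. The azide would have to bend at N2. The alkyne would have to bend its substituents out of line. The forecaster judged that neither partner was strongly activated. It thought that the propargylic ether oxygen would make C6 only mildly electron-poor. It expected the benzyl group to change the azide only slightly. The forecaster reasoned that the sugar and the fluorobenzyl ring could fold together. Dispersion and other weak contacts at the saddle point should then win back part of the cost.

Then the lengths. The forecaster pictured the forming bonds as unequal. It expected the terminal carbon C3 to approach N1 more closely. It expected C6-N9 to be the longer bond because of the propargylic substituent on C6. It thought that N1 would carry substantial frontier orbital density. That density should favour bonding at that end.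

Now I turn to the calculation. The source of the energies and structures is OrbMol v2, a neural network potential. The potential stands in for ωB97M-V with def2-TZVPD. A small network trained on related steps at the potential's target DFT level corrected both geometries and energies. Values are gas-phase electronic energy, counted from the separated molecules.

What is the barrier? The computation gives a 14.0 kcal/mol barrier. The blind guess of 17.0 kcal/mol for the barrier proved 3.0 kcal/mol too high. The path was traced from a single starting conformer.

The balance of the step comes out as a -80.3 kcal/mol reaction energy between the separated, relaxed molecules of both sides.

I go to the bonds. Wiberg bond orders and charges are from GFN2-xTB.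

The forming bonds come up for inspection here. I read a bond order of 0.26 for C3-N1 at the saddle and a bond order of 0.26 for C6-N9.

Next, bonds whose order goes down. The alkyne carbons show a bond order of 2.59 for C3-C6. The azide chain shows a bond order of 1.48 for N1-N2 and a bond order of 2.07 for N2-N9.

Now the lengths of the new bonds. I take the finished ring as my yardstick. It has C3-N1 at 1.35 Å at the end of the path and C6-N9 measuring 1.36 Å at the end of the path.

Now the saddle point. I read C3-N1 measuring 2.12 Å at the saddle. The forecast of 2.12 Å for C3-N1 turned out right to the printed digit.

The other new bond shows C6-N9 at 2.15 Å at the saddle. The forecast of 2.23 Å for C6-N9 lay 0.08 Å too long.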